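Start with the groups around the reacting atoms of `C[C:7](=[O:4])[O:5][CH2:9][CH2:2]c1cccc(C#N)c1`. C7 is the carbonyl carbon of an acetate: it carries a methyl group, the doubly bonded O4 and the singly bonded O5. O5 links C7 to C9, a methylene carbon that bears two hydrogens and is joined to C2. C2 is the other methylene carbon of this two-carbon chain; it bears two hydrogens, one of them H2, and the benzene ring. That ring carries a cyano group meta to the chain. The whole step as drawn is `C[C:7](=[O:4])[O:5][CH2:9][CH2:2]c1cccc(C#N)c1>>C[C:7]([OH:4])=[O:5].N#Cc1cccc([CH:2]=[CH2:9])c1`. As drawn, from left to right, this step is an ester pyrolysis (syn elimination of an acid from a carboxylic or carbonic ester).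

One molecule goes in and two come out. H2 is the hydrogen that changes partners: the H2-C2 bond breaks and the H2-O4 bond forms, so the carbonyl oxygen of the ester ends as the hydroxyl oxygen of the acid `C[C:7](=[O:5])[OH:4]`. The C9-O5 bond breaks, which separates the chain from the acetate part. C2-C9 rises to a double bond, and the chain is now a vinyl group on the ring of `[CH2:9]=[CH:2]c1cccc(C#N)c1`, with C2 bearing one hydrogen and C9 two. O5-C7 rises to a double bond and C7-O4 drops to a single bond, so the two oxygens on C7 trade roles: O5, the link to the chain in the ester, is now the carbonyl oxygen of the acid. At the saddle point the reacting atoms H2, C2, C9, O5, C7 and O4 form a ring of six atoms. The benzene ring, the cyano group and the methyl group on C7 stay as drawn on both sides.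

The geometries come from B3LYP-D3(BJ)/def2-SVP; the barriers, electronic energies in the gas phase, count from the reactant at its lowest located minimum. This step's barrier reads 43.6 kcal/mol at B3LYP/def2-SVP and 45.2 kcal/mol at B3LYP-D3(BJ)/def2-SVP, a move by +1.6 kcal/mol. Over 151 steps of the class, computed alike, that change has a median of -0.2 kcal/mol; its middle eight tenths run from -1.1 kcal/mol to +0.7 kcal/mol: this step lies over the upper end of that span. The class's median move, -0.2 kcal/mol, is small: what counts on a next step of this class computed alike is the allowance: the barrier at B3LYP/def2-SVP with the median added came within 0.9 kcal/mol of the barrier at B3LYP-D3(BJ)/def2-SVP in eight of ten or more of these steps. On this step itself 43.6 kcal/mol with the median added gives 43.4 kcal/mol, 1.8 kcal/mol from the 45.2 kcal/mol at B3LYP-D3(BJ)/def2-SVP: outside that allowance; taken as it is, the barrier at B3LYP/def2-SVP misses that at B3LYP-D3(BJ)/def2-SVP by 1.6 kcal/mol; this step is one of the 151 steps counted.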